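`CC[N+:9](=[CH2:3])[O-:7].C[C:5]#[CH:2]>>CC[N:9]1[CH2:3][C:5](C)=[CH:2][O:7]1`

`c1ccc([N+:9](=[CH2:3])[O-:7])cc1.C[C:5]#[CH:2]>>C[C:5]1=[CH:2][O:7][N:9](c2ccccc2)[CH2:3]1`

The two reactions shown share their class: either one, taken from left to right as drawn, is a 1,3-dipolar cycloaddition of a nitrone to an alkyne.

The single change is at N9: the ethyl member carries an ethyl group there, the phenyl member a phenyl ring. On the left-hand side of each reaction stand two molecules. One is the nitrone, with C3 double-bonded to N9, a formal positive charge on N9 and a formal negative charge on O7. The other is the alkyne, with a triple bond between C5 and C2 and a methyl group on C5. On the right-hand side stands one neutral molecule, a ring of five atoms running N9, C3, C5, C2, O7 and back to N9. Two bonds are new in both reactions: C3-C5 forms between the methylene carbon of the nitrone and the methyl-bearing carbon of the alkyne, and O7-C2 forms between the nitrone oxygen and the terminal carbon of the alkyne. C3-N9 drops to a single bond. C5-C2 drops to a double bond. The formal charges on N9 and O7 are gone. On both sides the changed group sits on N9, an atom whose bond to C3 changes: on the nitrogen of the nitrone at the left, on the ring nitrogen at the right.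

Two reaction energies within 1.0 kcal/mol of each other are too close to call; otherwise the more negative one is named as the lower; the four numbers rest on the structures optimised at B3LYP-D3(BJ)/def2-SVP; the reaction energies compared are electronic ones, for the gas phase; right-hand side less left-hand side, taken between the separate, relaxed molecules of the two sides: that is either member's reaction energy. The ethyl member has a reaction energy of -45.8 kcal/mol at M06-2X/def2-TZVP, the phenyl member one of -49.5 kcal/mol; the phenyl member's reaction energy is the lower of the two, by 3.7 kcal/mol. Taken at ωB97M-V/def2-TZVP, the reaction energy is -48.0 kcal/mol in the ethyl member's case and -51.2 kcal/mol in the phenyl member's; the two differ by 3.2 kcal/mol, with the phenyl member the lower. The difference, the phenyl member's reaction energy less the ethyl member's, is itself a reaction energy: that of a formal exchange, the phenyl member's reaction run forwards and the ethyl member's run backwards. Between M06-2X/def2-TZVP and ωB97M-V/def2-TZVP the shifts in reaction energy are -2.2 kcal/mol for the ethyl member, -1.7 kcal/mol for the phenyl member; the difference reads -3.7 kcal/mol at M06-2X/def2-TZVP and -3.2 kcal/mol at ωB97M-V/def2-TZVP and so changes by 0.5 kcal/mol. Within the class (293 counted pairs from 297 reactions), the median shift of a reaction energy is 2.7 kcal/mol in size, the median change of a difference 0.3 kcal/mol; eight in ten differences change by 0.6 kcal/mol or less; a lower member can be named at M06-2X/def2-TZVP in 196 pairs: at ωB97M-V/def2-TZVP the same member is lower in 183, the other in none, and the call is too close in 13; that count includes this pair. If a further pair from the class is to be judged, no correction is applied: the difference at M06-2X/def2-TZVP is taken over at ωB97M-V/def2-TZVP, and eight times out of ten that misses by 0.6 kcal/mol or less; in 183 of the 196 ranked pairs the lower member stays the same; one reaction energy alone shifts by 2.7 kcal/mol in the median, at least double the 0.3 kcal/mol of a difference; what is measured is the change of level, not the error of either level. The rule, applied to this pair, misses by 0.5 kcal/mol, within the 0.6 kcal/mol allowed; and the phenyl member keeps the lower reaction energy from M06-2X/def2-TZVP to ωB97M-V/def2-TZVP.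

How often such an estimate holds was counted on some computed cases of the class; for further cases it may hold less often.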